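On the alkene of `[CH2:2]=[NH+:8][CH2-:5].CN(C)[CH:6]=[CH2:1]>>CN(C)[C@@H:6]1[CH2:5][NH:8][CH2:2][CH2:1]1`, a dimethylamino group and one hydrogen sit on C6, while C1 next to it is a methylene end with two hydrogens. In the other molecule, N8 carries one hydrogen and the formal plus charge, and it stands between two methylene carbons: C2, joined to it by a double bond, and C5, which carries the formal minus charge. The step drawn here, read from left to right, is a 1,3-dipolar cycloaddition of an azomethine ylide to an alkene. Two bonds form, C2-C1 and C5-C6, each joining a methylene carbon of the ylide to an alkene carbon. C2-N8 drops to a single bond, and C1-C6 drops to a single bond. The product `CN(C)[C@H:6]1[CH2:1][CH2:2][NH:8][CH2:5]1` has a new saturated ring of four carbons and one nitrogen, with neutral N8 and with C6 as a stereocentre bearing the dimethylamino group. In this class two molecules meet at the saddle point; its barriers here are measured from the separated molecules, at B3LYP-D3(BJ)/def2-SVP, gas phase, on that level's own geometries and harmonic frequencies. To the electronic barrier is added the change in zero-point energy, the energy that a molecule's vibrations keep even at absolute zero. This step's barrier goes from 4.2 kcal/mol in electronic energy to 5.8 kcal/mol with zero-point energy: by +1.6 kcal/mol. Four in five corrections among 170 counted steps of this class fall between +1.1 kcal/mol and +1.9 kcal/mol; the median is +1.5 kcal/mol; the step told here lies inside that range. On a further step of the class add 1.5 kcal/mol to the electronic barrier and keep a margin of 0.4 kcal/mol: that held in at least four of five counted steps. Applied here the rule yields 5.7 kcal/mol, the calculation 5.8 kcal/mol; that leaves 0.1 kcal/mol, which is inside the margin.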